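Let us read the board, colleagues: `Clc1ccccc1[C:3](/[CH:10]=[CH:11]\[CH:2]=[CH2:7])=[CH:5]/[CH:1]=[CH2:8]>>Clc1ccccc1[C:3]1=[CH:10]/[CH:11]=[CH:2]\[CH2:7][CH2:8]/[CH:1]=[CH:5]\1`. We have a chain of eight carbons in which four double bonds alternate with single bonds. C7 and C8 are methylene ends, each with two hydrogens and no other group. C2 and C1, their neighbours, carry one hydrogen each. The one substituent on the chain is a phenyl ring with chlorine ortho to the point of attachment, and it sits on C3, three bonds from C8 and four bonds from C7.

Which bonds must change? C7-C8 forms and joins the two methylene ends. C7-C2, C11-C10, C3-C5 and C1-C8 drop to single bonds, while C2-C11, C10-C3 and C5-C1 rise to double bonds. The product carries a ring of eight carbons.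

The step drawn here, read from left to right, is an 8 pi electrocyclic ring closure of an octatetraene. The barrier is counted from the lowest conformer of the tetraene; the reactant end of the computed path is a coiled form of the chain that lies above that conformer, so a height counted from that end is smaller and is not the barrier of the reaction.

We have one saddle point here, and it can carry several numbers. From which structure do we count its height? How far does that height move when the same geometries go to other levels? Does a surrounding continuum move it? And where does the step end?

Let us fix the convention for the heights that come next: here the level is ωB97M-V/def2-TZVP//B3LYP-D3(BJ)/def2-SVP in the gas phase, energies are told in electronic energy and a barrier is measured from the reactant at its lowest located minimum, save where something else is named. How high is the saddle point? For this ring closure the calculation finds a barrier of 16.7 kcal/mol above the reactant at its lowest located minimum, in electronic energy at ωB97M-V/def2-TZVP//B3LYP-D3(BJ)/def2-SVP in the gas phase.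

We can also start the count at the path's own end. There we have a barrier of 8.0 kcal/mol above the minimum at the reactant end of the path, in electronic energy at ωB97M-V/def2-TZVP//B3LYP-D3(BJ)/def2-SVP in the gas phase.

Now we go back to the count from the lowest minimum and turn to the level of theory. Keeping the structures of the saddle point and of the minima on both sides as B3LYP-D3(BJ)/def2-SVP gave them, the barrier in electronic energy above the reactant at its lowest located minimum in the gas phase is 13.2 kcal/mol at B3LYP-D3(BJ)/def2-SVP, 14.4 kcal/mol at B3LYP/6-31G(d), 12.7 kcal/mol at PBE0-D3(BJ)/def2-TZVP, 15.8 kcal/mol at ωB97X-D/6-311+G(d,p) and 16.7 kcal/mol at ωB97M-V/def2-TZVP. We can set each of these against the level that supplied the geometries. Starting with the pair from the same functional, in electronic energy in the gas phase, the change from B3LYP-D3(BJ)/def2-SVP to B3LYP/6-31G(d)//B3LYP-D3(BJ)/def2-SVP raises the barrier, counted from the reactant at its lowest located minimum, by 1.2 kcal/mol (this shift includes the effect of dropping the dispersion correction). We take the next one on the board: in electronic energy in the gas phase, the change from B3LYP-D3(BJ)/def2-SVP to PBE0-D3(BJ)/def2-TZVP//B3LYP-D3(BJ)/def2-SVP moves the barrier, counted from the reactant at its lowest located minimum, by 0.5 kcal/mol: the two values count as about the same. The third comparison goes like this: in electronic energy in the gas phase, the change from B3LYP-D3(BJ)/def2-SVP to ωB97X-D/6-311+G(d,p)//B3LYP-D3(BJ)/def2-SVP raises the barrier, counted from the reactant at its lowest located minimum, by 2.6 kcal/mol.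

Last, we put a continuum around the molecule, with two models for each of two solvents. For the one solvent, the barrier, counted from the reactant at its lowest located minimum, moves by 0.4 kcal/mol on the way from the gas phase into a conductor-like polarizable continuum model of toluene, at B3LYP-D3(BJ)/def2-SVP, in electronic energy: the two values count as about the same. With the other model, the barrier, counted from the reactant at its lowest located minimum, moves by 0.4 kcal/mol on the way from the gas phase into the SMD (solvation model based on density) continuum model of toluene, at B3LYP-D3(BJ)/def2-SVP, in electronic energy: the two values count as about the same. We move on to the second solvent, where the barrier, counted from the reactant at its lowest located minimum, moves by 0.7 kcal/mol on the way from the gas phase into a conductor-like polarizable continuum model of acetonitrile, at B3LYP-D3(BJ)/def2-SVP, in electronic energy: the two values count as about the same. Its other model completes the set: the barrier, counted from the reactant at its lowest located minimum, moves by 0.0 kcal/mol on the way from the gas phase into the SMD (solvation model based on density) continuum model of acetonitrile, at B3LYP-D3(BJ)/def2-SVP, in electronic energy: the two values count as about the same.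

That leaves the far side of the saddle point, the ring itself. The step ends with a reaction energy that comes to -24.9 kcal/mol between the minima at the two ends of the path, in electronic energy at ωB97M-V/def2-TZVP//B3LYP-D3(BJ)/def2-SVP in the gas phase. The path also carries a reaction energy that comes to -22.6 kcal/mol between the minima at the two ends of the path, in electronic energy at B3LYP-D3(BJ)/def2-SVP in the gas phase.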